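`CC(C)/[CH:2]=[S+:4]/[O-:6].CCC[CH:3]=[CH2:9]>>CCC[C@@H:3]1[O:6][S:4][C@H:2](C(C)C)[CH2:9]1`

`CC(C)/[CH:2]=[S+:4]/[O-:6].c1coc([CH:3]=[CH2:9])c1>>CC(C)[C@@H:2]1[S:4][O:6][C@H:3](c2ccco2)[CH2:9]1`

Each of the two reactions drawn here, read from left to right, is a 1,3-dipolar cycloaddition of a sulfine (a thiocarbonyl oxide) to an alkene.

Both the propyl member and the 2-furyl member start from one and the same dipole, a sulfine: the chain C2, S4, O6, with a formal positive charge on S4, a formal negative charge on O6, and an isopropyl group and a hydrogen on C2. Each alkene partner has a terminal methylene carbon, C9, double-bonded to C3. In both members two bonds form: C2-C9 joins the sulfine carbon to the methylene end, and O6-C3 joins the sulfine oxygen to the substituted alkene carbon. C2-S4 drops to a single bond, and C9-C3 drops to a single bond. The one group that is changed sits on C3, an atom of the new O6-C3 bond. In the propyl member it is a straight chain of three carbons. In the 2-furyl member it is a furan ring of five atoms, one of them oxygen, attached to C3 through the ring carbon next to that oxygen. Each product is a neutral, saturated five-membered ring running C2, S4, O6, C3, C9, with the isopropyl group on C2 and the propyl or 2-furyl group on C3.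

At 1.0 kcal/mol or less a gap counts as too close to call; the zero of both barriers is the separated molecules; each structure is the one optimised at B3LYP-D3(BJ)/def2-SVP, whatever the level of its energy; the kind of energy and the medium stay the same throughout: electronic energy, in the gas phase. For the propyl member the barrier at B3LYP/def2-SVP is 15.5 kcal/mol, for the 2-furyl member it is 14.1 kcal/mol: the 2-furyl member has the lower barrier, by 1.4 kcal/mol. At B3LYP-D3(BJ)/def2-SVP the calculation gives 6.3 kcal/mol for the propyl member and 3.0 kcal/mol for the 2-furyl member; between the two lies a gap of 3.3 kcal/mol, the 2-furyl member being the lower. Set against B3LYP/def2-SVP, B3LYP-D3(BJ)/def2-SVP moves the propyl member's barrier by -9.2 kcal/mol and the 2-furyl member's by -11.1 kcal/mol; the gap between the two, counted as the 2-furyl member's barrier less the propyl member's, changes from -1.4 kcal/mol to -3.3 kcal/mol, by 1.9 kcal/mol. Across 436 counted pairs of 356 reactions in this class, the same change of level moves a barrier by 10.2 kcal/mol in the median and a pair's gap by 0.6 kcal/mol, sizes without sign; eight of ten gaps move by 1.1 kcal/mol or less; 280 of the pairs have a gap that is called at B3LYP/def2-SVP: at B3LYP-D3(BJ)/def2-SVP the order is kept in 250 of these, turned round in none and too close to call in 30; the count takes in this pair too. As for a further pair of this class, the gap at B3LYP-D3(BJ)/def2-SVP is usually found within 1.1 kcal/mol of the gap at B3LYP/def2-SVP; a barrier by itself moves by 10.2 kcal/mol in the median, at least twice as far as a gap (0.6 kcal/mol); what is counted is what the change of level does to a pair's gap, not the error of either level. For this pair the gap's move is 1.9 kcal/mol: beyond the 1.1 kcal/mol that covers eight cases of ten; the pair's order holds: the 2-furyl member has the lower barrier at B3LYP/def2-SVP and at B3LYP-D3(BJ)/def2-SVP.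

How often such an estimate holds was counted on some computed cases of the class; for further cases it may hold less often.

A basis as small as def2-SVP describes oxidised sulfur poorly. On the same geometries the more reliable ωB97M-V/def2-TZVP gives barriers of 17.3 kcal/mol for the propyl member and 13.9 kcal/mol for the 2-furyl member.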